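Start with what sits on the reacting atoms in `CC(=O)[N-:8]/[N+:4](C)=[N:7]/C.C[Se][CH:3]=[CH2:1]>>C[Se][C@@H:3]1[N:8](C(C)=O)[N:4](C)[N:7](C)[CH2:1]1`. The step drawn here, read from left to right, is a 1,3-dipolar cycloaddition of an azimine to an alkene.

The azimine is a chain of three nitrogens, neutral overall. N8, at one end, carries the acetyl group and a formal negative charge. N4, in the middle, carries a methyl group and a formal positive charge. N7, at the other end, carries a methyl group and is drawn with a double bond to N4. The two ends of the chain are therefore different: one has an acyl carbon attached, the other a methyl carbon.

The alkene is methyl vinyl selenide. C3 carries one hydrogen and the methylseleno group, attached through selenium. C1 is a methylene end with two hydrogens and no other substituent. The two ends of this double bond are different as well.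

Two bonds form, and each joins an end of the nitrogen chain to an end of the alkene. N7-C1 links the methyl-bearing end nitrogen to the methylene carbon. N8-C3 links the acetyl-bearing nitrogen to the carbon that holds selenium. N7-N4 drops to a single bond, and C1-C3 drops to a single bond.

The product has a new five-membered ring of three adjacent nitrogens and two adjacent carbons, with no formal charges left. C3 is now a stereocentre, bearing the methylseleno group, its hydrogen, N8 and C1. N8 now bears the acetyl group and two ring bonds, and C1 is a ring methylene.

Barriers from the separated molecules, in electronic energy, in the gas phase, on geometries optimised at B3LYP-D3(BJ)/def2-SVP. This step's numbers are for its exo transition state. This step's barrier reads 16.2 kcal/mol at B3LYP/def2-SVP and 5.7 kcal/mol at B3LYP-D3(BJ)/def2-SVP, a move by -10.5 kcal/mol. Among the 162 steps of its class computed alike the median move is -10.3 kcal/mol; between -11.6 kcal/mol and -8.5 kcal/mol lie eight of ten: this step lies inside that span. What to allow for on a next step of this class computed alike: 1.8 kcal/mol around the barrier at B3LYP/def2-SVP with the class's median added, as in eight of ten or more of these steps. On this step itself 16.2 kcal/mol with the median added gives 5.9 kcal/mol, 0.2 kcal/mol from the 5.7 kcal/mol at B3LYP-D3(BJ)/def2-SVP: within that allowance; taken as it is, the barrier at B3LYP/def2-SVP misses that at B3LYP-D3(BJ)/def2-SVP by 10.5 kcal/mol; this step is itself among the 162 steps counted. With the geometries unchanged, a better level, ωB97M-V/def2-TZVP, gives this step a barrier of 13.6 kcal/mol.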